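Start with what the forecaster could see. It had the two drawn molecules, the product, the list of bonds that change, and the method by name. It had no geometry, no energy, no bond order. Here is the reaction as drawn: `C=C[C:5]#[N+:4][O-:3].O=C1C=C(Br)C(=O)[CH:6]=[CH:1]1>>C=C[C:5]1=[N:4][O:3][C@@H:6]2C(=O)C(Br)=CC(=O)[C@H:1]12`. For names, partner A is `C=C[C:5]#[N+:4][O-:3]`, which bears O3, N4 and C5, and partner B is `O=C1[CH:1]=[CH:6]C(=O)C(Br)=C1`, which bears C1 and C6.

What can you read off the drawing yourself? O3, N4 and C5 stand in a row, with a formal negative charge on O3 and a formal positive charge on N4, and a vinyl group hangs on C5. C1 and C6 are the two ends of the ring double bond that carries hydrogens only, and each of them is joined to a carbonyl carbon. The bromine stands on the other double bond of that six-membered ring. C5-C1 forms and O3-C6 forms, and nothing breaks. The five labelled atoms close a new ring that shares C1 and C6 with the old one.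

Now the forecast. The forecaster reasoned that the two carbonyl groups and the bromine would pull electron density out of the ring. It reasoned that the vinyl-bearing partner should act as the giving side through its carbon end, which is probably the wrong end, since in a nitrile oxide the carbon is the electrophilic one. The forecaster concluded that the contact of C5 with C1 would be the main one, so the carbon-carbon distance should be a usual partial-bond distance. It mistook the oxygen end, which is in fact the nucleophilic one, for the weaker giver, so the carbon-oxygen distance was expected to stay more stretched. On the energy, the forecaster argued that a linear three-atom unit should need only a small change of shape. It expected the cost of bringing two free molecules into one to set the size of the free-energy barrier. As to where the saddle point lies, the forecaster judged that long new bonds and an energy-releasing reaction should place it early.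

So much for the reasoning from paper. What does the optimised saddle point look like? Its reacting atoms form a ring of five, and it carries a single imaginary frequency of 388i cm-1. Take the carbon-carbon contact: the structure has C5-C1 measuring 2.14 Å at the transition state. On this distance, the forecast of 2.15 Å for C5-C1 is 0.01 Å longer than the calculated value and counts as a hit. And the oxygen end? There you find O3-C6 measuring 2.25 Å. The forecast of 2.45 Å for O3-C6 is 0.20 Å longer than the calculated value. For scale, the finished ring shows C5-C1 measuring 1.53 Å at the product end of the path and O3-C6 measuring 1.46 Å.

How far have the bonds come by then? A word on the measure: the bond orders are of Wiberg's kind, in the IAO basis and the charges are IAO charges, at B3LYP-D3(BJ)/def2-SVP. In these terms, C5-C1 has covered 34% of the way to its product bond order at the transition state, and O3-C6 has covered 26% of the way to its product bond order. In the mean, the two forming bonds have made 30% of their change in bond order on average. Among the old bonds, the saddle point has a C5-N4 bond order of 2.02 and a C1-C6 bond order of 1.50. Regarding the place of the saddle point on the path, the blind forecast that the transition state would be early holds: the saddle point is early.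

You now need energies, and a convention for them: what follows is free energy (low modes after Grimme, 1 atm) at B3LYP-D3(BJ)/def2-TZVP on geometries from B3LYP-D3(BJ)/def2-SVP in the gas phase wherever nothing else is named, with each barrier counted from the separated molecules. Begin with what it costs to bend each molecule. Bending the three-atom unit takes 20.2 kcal/mol of electronic energy to distort partner A into its transition-state shape at B3LYP-D3(BJ)/def2-SVP in the gas phase. At this level, that cost is higher than the forecast of only a small change of shape would suggest. The ring asks for 5.0 kcal/mol of electronic energy to distort partner B into its transition-state shape at B3LYP-D3(BJ)/def2-SVP in the gas phase. Against these stands an electronic interaction energy of -21.3 kcal/mol between the two distorted partners at the transition state at B3LYP-D3(BJ)/def2-SVP in the gas phase. You can check the bookkeeping: the 20.2 kcal/mol of electronic energy to distort partner A, the 5.0 kcal/mol of electronic energy to distort partner B and the electronic interaction energy of -21.3 kcal/mol between them add up to the barrier of 3.9 kcal/mol in electronic energy above the separated molecules at B3LYP-D3(BJ)/def2-SVP in the gas phase. What does the whole reaction give back? The calculation finds a reaction energy in free energy (low modes after Grimme, 1 atm) between the separate, relaxed molecules of the two sides at B3LYP-D3(BJ)/def2-TZVP//B3LYP-D3(BJ)/def2-SVP in the gas phase that comes to -12.9 kcal/mol. And how high is the climb in the terms that were asked for? It comes out as a 22.1 kcal/mol barrier in free energy (low modes after Grimme, 1 atm) above the separated molecules at B3LYP-D3(BJ)/def2-TZVP//B3LYP-D3(BJ)/def2-SVP in the gas phase. Set beside that number, the blind forecast of 22.0 kcal/mol for the barrier in free energy (low modes after Grimme, 1 atm) above the separated molecules at B3LYP-D3(BJ)/def2-TZVP//B3LYP-D3(BJ)/def2-SVP in the gas phase lies 0.1 kcal/mol under the calculated value and counts as a hit. For steps of this kind the more reliable ωB97M-V/def2-TZVP puts the reaction energy about 12 kcal/mol lower than B3LYP-D3(BJ)/def2-TZVP does, which would make it about -25 kcal/mol in free energy for this step.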